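The forecaster's first thought on the structures concerned one transformation: `CC(C)(C)[S:6][O:2][CH2:1][C:5]#[C:3]c1ccco1>>CC(C)(C)[S@@:6](=[O:2])[C:3](c1ccco1)=[C:5]=[CH2:1]`. The step drawn here, read from left to right, is a [2,3]-sigmatropic rearrangement of a propargylic sulfenate to an allenyl sulfoxide. The drawing alone already fixes a good deal in this case. On the left, S6 carries a tert-butyl group and is bonded to O2. O2 is bonded to the methylene carbon C1, and C1 is joined to C5, which shares a triple bond with C3, the carbon that bears the furyl ring. On the right, S6 is bonded to C3 and doubly bonded to O2, while C3, C5 and C1 make up a cumulated chain of two double bonds. So C3-S6 forms and C1-O2 breaks.

The forecaster reasoned that the sulfur lone pair would attack C3 through a five-membered cyclic array of S6, O2, C1, C5 and C3. It thought that nothing ionic needed to build up in such an array. It reasoned that the barrier should be set by a cyclic, charge-neutral mechanism in a reactive sulfenate, with the entropic cost of organizing the five-atom ring added on. The forecaster expected a large driving force from trading the weak sulfur-oxygen single bond of the sulfenate for the far stronger sulfur-oxygen double bond of the sulfoxide. It expected the furyl ring to make C3 a soft, polarizable terminus. The forecaster reasoned that this push from the furan and the strong exothermicity should pull the transition state toward the reactant side. The forecaster concluded that the transition state would be early. It expected C1-O2 to be only partly stretched at that point and C3-S6 to be still long.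

The calculation can now be taken one question at a time, with energies leading, then geometry, then the electronic description. Before any energy is quoted, the convention needs stating. The setting, unless another is named: free energy (harmonic, 1 M), ωB97M-V/def2-TZVP//B3LYP-D3(BJ)/def2-SVP, the gas phase, with a barrier measured from the minimum at the reactant end of the path. For the overall step, the calculation returns a -2.4 kcal/mol reaction energy at ωB97M-V/def2-TZVP//B3LYP-D3(BJ)/def2-SVP in the gas phase, in free energy (harmonic, 1 M), between the minima at the two ends of the path. At this level, the driving force is smaller than the forecaster expected. The height of the barrier is the next question. The barrier in free energy (harmonic, 1 M) above the minimum at the reactant end of the path in the gas phase, always with the saddle point and the minima on both sides as optimised at B3LYP-D3(BJ)/def2-SVP, comes to 20.5 kcal/mol at B3LYP-D3(BJ)/def2-SVP, 18.8 kcal/mol at B3LYP-D3(BJ)/6-31G(d), 25.2 kcal/mol at M06-2X/6-311+G(d,p), 26.4 kcal/mol at M06-2X/6-31G(d) and 21.7 kcal/mol at ωB97M-V/def2-TZVP. The blind forecast of 17.0 kcal/mol for the barrier in free energy (harmonic, 1 M) above the minimum at the reactant end of the path at ωB97M-V/def2-TZVP//B3LYP-D3(BJ)/def2-SVP in the gas phase turned out 4.7 kcal/mol too low.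

The geometry of the saddle point comes next, and the two changing bonds can be taken in turn. The bond that breaks starts out with C1-O2 measuring 1.43 Å at the reactant end of the path. The optimised saddle point has C1-O2 measuring 1.90 Å at the transition state. The forecast of 1.95 Å for C1-O2 turned out 0.05 Å too long, which counts as a hit. The new bond is the other distance to settle. The product has C3-S6 measuring 1.87 Å at the product end of the path, and the saddle point has C3-S6 measuring 2.34 Å at the transition state. The forecast of 2.40 Å for C3-S6 turned out 0.06 Å too long, which counts as a hit.

The motion across the saddle point deserves a separate look. The structure has a single imaginary frequency of 284i cm-1. Of the stretching of the two forming and breaking bonds in the imaginary mode, C1-O2 makes up 75%. Along the whole reaction coordinate, the path runs in one stage.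

Distances describe where the atoms stand, and the electronic description needs its own terms. The charges are IAO charges and the bond orders are of Wiberg's kind, in the IAO basis, at B3LYP-D3(BJ)/def2-SVP. Sulfur and oxygen are the two heteroatoms of the reacting array. The reactant has 0.29 e on S6 at the reactant end of the path and -0.50 e on O2. The saddle point has 0.64 e on S6 at the transition state and -0.65 e on O2.

The bonds of the array can then be read one by one. The saddle point has a C5-C1 bond order of 1.43, an O2-S6 bond order of 1.13 and a C3-C5 bond order of 2.23. For the two bonds that form and break, the same structure has a C3-S6 bond order of 0.37 and a C1-O2 bond order of 0.47. The remaining question is how far along the path this structure stands. C3-S6 stands at 47% of its change in bond order, and C1-O2 stands at 51% of its change in bond order. The two forming and breaking bonds have made 49% of their change in bond order on average. The blind forecast that the transition state would be early does not hold: the transition state is central.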